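Let us put the reaction on the board as drawn: `C/[CH:10]=[CH:7]/CO.CC(C)[C:3](=[O:2])[O:6][OH:5]>>C[C@H:10]1[C@H:7](CO)[O:5]1.CC(C)[C:3]([OH:2])=[O:6]`. The two alkene carbons are C7 and C10. C10 carries a methyl group, and C7 carries the hydroxymethyl group. Now we swap that one group and draw the alkene of the methylsulfonyl member, `CS(=O)(=O)/[CH:7]=[CH:10]/C`, with the sulfur standing directly on C7. The peracid `CC(C)[C:3](=[O:2])[O:6][OH:5]` stays as it is. The change therefore sits on an atom that gains a bond: C7-O5 forms, C10-O5 forms, O5-O6 and O5-H5 break, and H5-O2 forms.

What would a chemist say from these drawings alone? The forecaster reasoned that the peracid oxygen would act as an electrophile and that the electron density of the alkene should govern the barrier. It judged the hydroxymethyl group roughly neutral. The forecaster argued that the methylsulfonyl group would drain density from the double bond and make the alkene a poor nucleophile. The forecaster expected the hydroxymethyl member to have the lower barrier, and it guessed a definite gap between the two.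

Here the level is ωB97M-V/def2-TZVP//B3LYP-D3(BJ)/def2-SVP in the gas phase, energies are told in electronic energy and a barrier is measured from the separated molecules, save where something else is named. The blind forecast that the hydroxymethyl member would have the lower barrier holds: the barrier in electronic energy above the separated molecules at ωB97M-V/def2-TZVP//B3LYP-D3(BJ)/def2-SVP in the gas phase for the hydroxymethyl member, 19.5 kcal/mol, is lower than that for the methylsulfonyl member, 25.5 kcal/mol. On the size of the gap, the blind forecast of 6.0 kcal/mol for the gap by which the hydroxymethyl member would lie below the other, both barriers taken in electronic energy above the separated molecules at ωB97M-V/def2-TZVP//B3LYP-D3(BJ)/def2-SVP in the gas phase, came out exactly right, which counts as a hit. In the calculation, the barrier in electronic energy above the separated molecules at ωB97M-V/def2-TZVP//B3LYP-D3(BJ)/def2-SVP in the gas phase of the hydroxymethyl member lies 6.0 kcal/mol below that of the methylsulfonyl member.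

Now we turn to the two transition states. By bond order is meant the Wiberg bond order in the IAO basis, at B3LYP-D3(BJ)/def2-SVP. The transition state is early in both members.

We begin at the carbon that bears the group we changed. For this bond, the share of its change in bond order that C7-O5 has made at the transition state of the methylsulfonyl member, 38%, is larger than that at the transition state of the hydroxymethyl member, 30%. Across the alkene, the hydroxymethyl member gives us one plain fact: at the transition state of the hydroxymethyl member, C10-O5 and C7-O5 are about equally far along. For the other bonds and the overall measures, the two members are about the same in the mean share of their change in bond order that the several forming and breaking bonds have made, the share of its change in bond order that C10-O5 has made, the share of its change in bond order that H5-O2 has made, the share of its change in bond order that O5-H5 has made, the share of its change in bond order that O5-O6 has made and the synchronicity, all at the transition state.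

Let us still look inside each member, and set C7-O5 beside O5-H5. At the transition state of the methylsulfonyl member, C7-O5 is further along than O5-H5, and at the transition state of the hydroxymethyl member, O5-H5 is less advanced than C7-O5. Now we take the peroxide bond O5-O6 and hold it against O5-H5. O5-O6 is further along than O5-H5 at the transition state of the methylsulfonyl member, and at the transition state of the hydroxymethyl member, O5-O6 is further along than O5-H5. At the oxygen that receives the proton, at the transition state of the methylsulfonyl member, O5-O6 is further along than H5-O2, and at the transition state of the hydroxymethyl member, H5-O2 is less advanced than O5-O6.

Where does the step end, with the epoxide `C[C@@H]1O[C@H]1CO` and its methylsulfonyl counterpart `C[C@@H]1O[C@H]1S(C)(=O)=O` on the board? Here the reaction energy in electronic energy between the separate, relaxed molecules of the two sides at ωB97M-V/def2-TZVP//B3LYP-D3(BJ)/def2-SVP in the gas phase for the methylsulfonyl member, -48.8 kcal/mol, is higher than that for the hydroxymethyl member, -53.7 kcal/mol. We close with a second pair of barriers: the barrier in electronic energy above the separated molecules at B3LYP-D3(BJ)/def2-SVP in the gas phase for the hydroxymethyl member, 6.6 kcal/mol, is lower than that for the methylsulfonyl member, 12.7 kcal/mol.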